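In `Br/[CH:5]=[CH:2]/[CH:7]=[CH:8]\[CH:11]=[CH:4]/[CH3:9]>>Br[CH2:5]/[CH:2]=[CH:7]\[CH:8]=[CH:11]/[CH:4]=[CH2:9]` a bromine atom sits on C5, at one end of a chain of seven carbons, and C5 is doubly bonded to C2. At the other end stands C9, a methyl carbon attached to C4, and H9 is one of its hydrogens. The five carbons between C5 and C9 carry hydrogens and no other group.

What changes as drawn? The H9-C9 bond breaks and the H9-C5 bond forms. Along the chain, C2-C5 drops to a single bond and C7-C2 rises to a double bond. C8-C7 drops to a single bond and C11-C8 rises to a double bond. C4-C11 drops to a single bond and C9-C4 rises to a double bond. As drawn, from left to right, this step is a [1,7]-sigmatropic hydrogen shift.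

The saddle point and the minima on both sides were optimised at B3LYP-D3(BJ)/def2-SVP in the gas phase. Two further levels are single points on those geometries. How high is the barrier at each level, and how far does each value lie from the one at the level of the geometries? The level is B3LYP-D3(BJ)/def2-SVP in the gas phase, the energies are given in electronic energy and a barrier is counted from the reactant at its lowest located minimum, unless something else is named.

The hydrogen passes from C9 to C5 over a barrier that comes to 23.5 kcal/mol above the reactant at its lowest located minimum, in electronic energy at B3LYP-D3(BJ)/def2-SVP in the gas phase. The first single point assigns the step a barrier that comes to 27.6 kcal/mol above the reactant at its lowest located minimum, in electronic energy at B3LYP/6-31G(d)//B3LYP-D3(BJ)/def2-SVP in the gas phase. The second has a barrier that comes to 24.3 kcal/mol above the reactant at its lowest located minimum, in electronic energy at B3LYP-D3(BJ)/6-31G(d)//B3LYP-D3(BJ)/def2-SVP in the gas phase.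

What separates the two ends of the path? For the reactant and the product, the optimised structures give a 1.0 kcal/mol reaction energy between the reactant and the product, each at its lowest located minimum, in electronic energy at B3LYP-D3(BJ)/def2-SVP in the gas phase. The first single point brings a 0.7 kcal/mol reaction energy between the reactant and the product, each at its lowest located minimum, in electronic energy at B3LYP/6-31G(d)//B3LYP-D3(BJ)/def2-SVP in the gas phase. From the second comes a 0.1 kcal/mol reaction energy between the reactant and the product, each at its lowest located minimum, in electronic energy at B3LYP-D3(BJ)/6-31G(d)//B3LYP-D3(BJ)/def2-SVP in the gas phase.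

How large is the shift in the barrier at each single point? Take the first of them: going from B3LYP-D3(BJ)/def2-SVP to B3LYP/6-31G(d)//B3LYP-D3(BJ)/def2-SVP, in electronic energy in the gas phase, raises the barrier, counted from the reactant at its lowest located minimum, by 4.1 kcal/mol. The second remains: going from B3LYP-D3(BJ)/def2-SVP to B3LYP-D3(BJ)/6-31G(d)//B3LYP-D3(BJ)/def2-SVP, in electronic energy in the gas phase, moves the barrier, counted from the reactant at its lowest located minimum, by 0.8 kcal/mol: the two values count as about the same.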